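With a methyl group and a hydrazine nitrogen on one alkene carbon, and an amino group and a carboxylic acid group on the other, the reaction as drawn is `C/[C:7](=[C:8](\N)[C:1](=O)O)[N:4](C)N>>C[N:4](N)[C:1](=O)O.C[C:7]#[C:8]N`. Sorted by what happens to the bonds, this step stands with steps that start from one molecule, from a public data set, recomputed at one level, in which likewise a carbon-nitrogen bond forms, a carbon-carbon bond breaks, a carbon-nitrogen bond breaks and a carbon-carbon double bond becomes a triple bond. In the steps of one class the same bonds change and the same ones share an atom; the members have at most 10 non-hydrogen atoms. The reactant `C/[C:7](=[C:8](\N)[C:1](=O)O)[N:4](C)N` is a single open-chain molecule built around the double bond between C7 and C8, and each of these two carbons carries two further groups. C7 bears a methyl group and N4. C8 bears an amino group and C1. C1 is the carbon of the carboxylic acid group, with a carbonyl oxygen and a hydroxyl group on it. N4 is the inner nitrogen of a hydrazine unit: besides C7, it carries a methyl group and a terminal amino group. Read along the chain, the drawing runs N4, C7, C8, C1, and no atom in any of the three structures carries a formal charge. N4-C1 forms as the one new bond, between the two ends of that chain. C1-C8 breaks and N4-C7 breaks. C8-C7 rises to a triple bond. At the saddle point, the reacting atoms N4, C1, C8 and C7 form a ring of four atoms. Two molecules result. In `C[N:4](N)[C:1](=O)O`, N4 now bears C1, the carbon of a carbamic acid group. In `C[C:7]#[C:8]N`, the new triple bond has only two groups at its ends, the methyl group on C7 and the amino group on C8. Measured from the minimum at the reactant end of the path, the two barriers share one level, B3LYP-D3(BJ)/def2-SVP, which also gave geometries and harmonic frequencies; the gas counts as ideal, 1 atm, 298.15 K; in this class one molecule passes through the saddle point. The Gibbs free energy of activation is the electronic barrier plus the changes in zero-point energy and thermal enthalpy, plus the entropy term, which is minus the temperature times the change in entropy. A correction of -1.9 kcal/mol leads from this step's barrier of 68.1 kcal/mol in electronic energy to 66.2 kcal/mol in free energy. The class is counted over 50 steps: their median correction is -2.6 kcal/mol, and four in five of them fall between -4.0 kcal/mol and -1.3 kcal/mol; the step told here lies inside that range. To estimate a further step of this class, take 2.6 kcal/mol off its electronic barrier and expect to be within 1.4 kcal/mol, as for at least four in five counted steps. Here: 68.1 kcal/mol less 2.6 kcal/mol leaves 65.5 kcal/mol, against 66.2 kcal/mol computed: 0.7 kcal/mol apart, inside the margin.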